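`COC(=O)C[N:4]=[N+:3]=[N-:5].C[C:8](CO)=[CH2:2]`

Notes to self on this azide and alkene pair. Look at the drawing first. N4 is the azide nitrogen that carries a methylene, and that methylene is attached to the ester group. C8 is the inner alkene carbon, and it bears a methyl group and a hydroxymethyl group. C2 is the bare methylene end of the same double bond. The step as drawn: `COC(=O)C[N:4]=[N+:3]=[N-:5].C[C:8](CO)=[CH2:2]>>COC(=O)C[N:4]1[N:3]=[N:5][CH2:2][C@:8]1(C)CO`.

As drawn, from left to right, this step is a 1,3-dipolar cycloaddition of an azide to an alkene.

N4-C8 and N5-C2 are the new bonds. The product ring has five atoms: N4, N3, N5, C2 and C8.

The forecaster reasoned that an azide and an unactivated alkene would react slowly. It reasoned that the two substituted centres meeting at N4-C8 would add to the barrier. It thought that two new sigma bonds in place of a pi bond and part of the azide system would release plenty of energy. It expected the new ring and the quaternary centre to give part of that back.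

Now the height itself. The setting, unless another is named: electronic energy, ωB97M-V/def2-TZVP//B3LYP-D3(BJ)/def2-SVP, the gas phase, with a barrier measured from the separated molecules. The climb to the saddle point comes to a 15.0 kcal/mol barrier at ωB97M-V/def2-TZVP//B3LYP-D3(BJ)/def2-SVP in the gas phase, in electronic energy, above the separated molecules. On the height of that climb: the blind forecast of 25.0 kcal/mol for the barrier in electronic energy above the separated molecules at ωB97M-V/def2-TZVP//B3LYP-D3(BJ)/def2-SVP in the gas phase came out 10.0 kcal/mol too high.

Kinds of energy next, starting from that bare electronic figure. With zero-point energy counted, the calculation has a 16.4 kcal/mol barrier at ωB97M-V/def2-TZVP//B3LYP-D3(BJ)/def2-SVP in the gas phase, in electronic energy with zero-point energy, above the separated molecules. The enthalpy of activation is the heat that must go in to reach the saddle point at constant pressure, with zero-point and thermal energy counted. The enthalpy figure is a 15.6 kcal/mol barrier at ωB97M-V/def2-TZVP//B3LYP-D3(BJ)/def2-SVP in the gas phase, in enthalpy, above the separated molecules. For free energy the calculation has a 29.8 kcal/mol barrier at ωB97M-V/def2-TZVP//B3LYP-D3(BJ)/def2-SVP in the gas phase, in free energy (harmonic, 1 atm), above the separated molecules. Low modes treated after Grimme give a 30.3 kcal/mol barrier at ωB97M-V/def2-TZVP//B3LYP-D3(BJ)/def2-SVP in the gas phase, in free energy (low modes after Grimme, 1 atm), above the separated molecules. Switching the standard state gives a 27.9 kcal/mol barrier at ωB97M-V/def2-TZVP//B3LYP-D3(BJ)/def2-SVP in the gas phase, in free energy (harmonic, 1 M), above the separated molecules, and with the Grimme treatment a 28.5 kcal/mol barrier at ωB97M-V/def2-TZVP//B3LYP-D3(BJ)/def2-SVP in the gas phase, in free energy (low modes after Grimme, 1 M), above the separated molecules.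

Then the question of where the count starts. The two molecules can also sit in contact before they react, and that minimum is a starting point of its own. From there the climb comes to a 22.9 kcal/mol barrier at ωB97M-V/def2-TZVP//B3LYP-D3(BJ)/def2-SVP in the gas phase, in electronic energy, above the complex of the two partners. The enthalpy figure from that zero is a 21.8 kcal/mol barrier at ωB97M-V/def2-TZVP//B3LYP-D3(BJ)/def2-SVP in the gas phase, in enthalpy, above the complex of the two partners. The free-energy figure from that zero is a 24.5 kcal/mol barrier at ωB97M-V/def2-TZVP//B3LYP-D3(BJ)/def2-SVP in the gas phase, in free energy (harmonic, 1 atm), above the complex of the two partners. Counted from the complex of the two partners the barrier in electronic energy at B3LYP-D3(BJ)/def2-SVP in the gas phase is 12.6 kcal/mol higher than counted from the separated molecules. The depth of the complex is no sharp number here: in a double-zeta basis close partners borrow each other's basis functions, and that lowers both the complex and the transition state by a few kcal/mol against the separated molecules.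

Now where the step leads. The two sides show a -37.2 kcal/mol reaction energy at ωB97M-V/def2-TZVP//B3LYP-D3(BJ)/def2-SVP in the gas phase, in electronic energy, between the separate, relaxed molecules of the two sides. The blind forecast of -23.0 kcal/mol for the reaction energy in electronic energy between the separate, relaxed molecules of the two sides at ωB97M-V/def2-TZVP//B3LYP-D3(BJ)/def2-SVP in the gas phase came out 14.2 kcal/mol too high. The path has a -29.3 kcal/mol reaction energy at ωB97M-V/def2-TZVP//B3LYP-D3(BJ)/def2-SVP in the gas phase, in electronic energy, between the minima at the two ends of the path. The geometry level has a -23.9 kcal/mol reaction energy at B3LYP-D3(BJ)/def2-SVP in the gas phase, in electronic energy, between the minima at the two ends of the path.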